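`Fc1cccc([C:8]#[N+:7][O-:6])c1.COC(=O)[C:2]#[C:3]C(F)(F)F`

On one side of this step stands a nitrile oxide. C8 carries a phenyl ring with a fluorine meta to the point of attachment, C8 is triply bonded to N7, N7 bears the formal positive charge, and O6 bears the formal negative one. On the other side stands an alkyne whose two carbons carry different groups: C2 bears a methyl ester group and C3 a trifluoromethyl group. The reaction as drawn is `Fc1cccc([C:8]#[N+:7][O-:6])c1.COC(=O)[C:2]#[C:3]C(F)(F)F>>COC(=O)[c:2]1[c:8](-c2cccc(F)c2)[n:7][o:6][c:3]1C(F)(F)F`.

Both ends of the chain C8, N7, O6 are open to a carbon of the alkyne, and the two ends of the alkyne are distinct, so two pairings can be drawn. In the pairing of this step, C8 meets C2 and O6 meets C3. The new C8-C2 bond joins the carbon with the aryl group to the carbon with the ester group. The new O6-C3 bond joins the terminal oxygen to the carbon with the trifluoromethyl group. C8-N7 and C2-C3, each a triple bond as drawn in its reactant, stand in the product as ring bonds. As drawn, O6 stays joined to N7 and N7 stays joined to C8.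

The product, `COC(=O)[c:2]1[c:8](-c2cccc(F)c2)[n:7][o:6][c:3]1C(F)(F)F`, is an isoxazole: a ring of five atoms in the sequence O6, N7, C8, C2, C3. The aryl group stands on C8, the ester group on C2 and the trifluoromethyl group on C3, and the ester group lies between the other two. N7 and O6 carry no substituent. Every atom of both reactants is in the product, and nothing leaves.

How high is the barrier of this step?

Each number in a solvent rests on single points at the gas-phase geometries, in electronic energy at B3LYP-D3(BJ)/def2-SVP, and is set against the gas phase; the barrier is counted from the complex of the two partners; up to 0.5 kcal/mol counts as about the same. The calculation gives a barrier of 13.2 kcal/mol in the gas phase. At the saddle point, C8, N7, O6, C3 and C2 form a ring of five atoms. With the conductor-like model, acetonitrile lowers the barrier by 0.1 kcal/mol; toluene lowers it by 0.1 kcal/mol: both count as about the same as in the gas phase. At that saddle point, C2 carries the ester group and C3 the trifluoromethyl group. With SMD, acetonitrile raises the barrier by 0.2 kcal/mol; toluene raises it by 0.4 kcal/mol: both count as about the same as in the gas phase. Which of the two continuum models is used, the conductor-like one or SMD, moves the barrier by no more than 0.5 kcal/mol for either solvent. Charges are IAO charges. The labelled atoms are C8, N7 and O6 of the nitrile oxide and C2 and C3 of the alkyne, and at them C8-C2 and O6-C3 are the new bonds while C8-N7 and C2-C3 go from triple bonds to ring bonds as drawn. The labelled atoms bear about as much charge, whatever its sign, at the transition state as at the reactant end of the path. In every 100 steps computed alike whose labelled atoms bear about as much charge, signs aside, at the transition state, acetonitrile in the conductor-like model lowers the barrier in 51, raises it in 16 and leaves it about the same in 33: this step belongs to the 33 with about the same barrier; in SMD acetonitrile leaves this step's barrier about the same.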